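How high is the barrier of this step, and which number do I quote for it?

Start with the groups on the reacting atoms, as drawn: `CC(=O)[N-:5]/[N+:8](C)=[N:2]/C(F)(F)F.N#CC[C:3]#[CH:4]>>CC(=O)[N:5]1[N:8](C)[N:2](C(F)(F)F)[C:3](CC#N)=[CH:4]1`. An acetyl group sits on N5, the atom with the negative charge. N8 carries the positive charge and a methyl group, and a trifluoromethyl group sits on N2. On the alkyne, C3 bears the cyanomethyl group and C4 bears a hydrogen. Two new bonds form, N2-C3 and N5-C4. N2-N8 drops to a single bond, and the triple bond C3-C4 drops to a double bond. The product holds a ring of five atoms.

As drawn, from left to right, this step is a 1,3-dipolar cycloaddition of an azimine to an alkyne.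

The forecaster reasoned that the acetyl group and the trifluoromethyl group would each stabilize the dipole and raise the barrier. It reasoned that the high intrinsic energy of the azimine would pull the barrier down somewhat. The forecaster reasoned that two new bonds in place of the pi bonds would pay for the step. It thought the weak nitrogen-nitrogen single bonds of the product would temper that gain, and it expected the instability of the azimine to outweigh them.

From here on, the level is ωB97M-V/def2-TZVP//B3LYP-D3(BJ)/def2-SVP in the gas phase and the energies are given in electronic energy, unless something else is named; a barrier is counted from the separated molecules. The calculation arrives at a barrier in electronic energy above the separated molecules at ωB97M-V/def2-TZVP//B3LYP-D3(BJ)/def2-SVP in the gas phase that comes to 12.4 kcal/mol. The blind forecast of 18.0 kcal/mol for the barrier in electronic energy above the separated molecules at ωB97M-V/def2-TZVP//B3LYP-D3(BJ)/def2-SVP in the gas phase lies 5.6 kcal/mol over the calculated value.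

One saddle point can carry several numbers, and your second question asks for them. On the geometries optimised at B3LYP-D3(BJ)/def2-SVP, the saddle point's and those of the minima on both sides, the barrier in electronic energy above the separated molecules in the gas phase comes to 5.0 kcal/mol at B3LYP-D3(BJ)/def2-SVP, 4.4 kcal/mol at B3LYP-D3(BJ)/6-31G(d), 8.4 kcal/mol at ωB97X-D/def2-SVP and 12.4 kcal/mol at ωB97M-V/def2-TZVP. Set against B3LYP-D3(BJ)/def2-SVP, B3LYP-D3(BJ)/6-31G(d)//B3LYP-D3(BJ)/def2-SVP moves the barrier, counted from the separated molecules, by 0.6 kcal/mol, which counts as about the same, both in electronic energy in the gas phase. Then comes the second comparison: set against B3LYP-D3(BJ)/def2-SVP, ωB97X-D/def2-SVP//B3LYP-D3(BJ)/def2-SVP raises the barrier, counted from the separated molecules, by 3.4 kcal/mol, both in electronic energy in the gas phase.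

Now for where the step leads. The path ends with a reaction energy in electronic energy between the minima at the two ends of the path at ωB97M-V/def2-TZVP//B3LYP-D3(BJ)/def2-SVP in the gas phase that comes to -51.7 kcal/mol. The geometry's own level gives a reaction energy in electronic energy between the minima at the two ends of the path at B3LYP-D3(BJ)/def2-SVP in the gas phase that comes to -51.1 kcal/mol. The two sides as free molecules show a reaction energy in electronic energy between the separate, relaxed molecules of the two sides at ωB97M-V/def2-TZVP//B3LYP-D3(BJ)/def2-SVP in the gas phase that comes to -72.4 kcal/mol. The blind forecast of -45.0 kcal/mol for the reaction energy in electronic energy between the separate, relaxed molecules of the two sides at ωB97M-V/def2-TZVP//B3LYP-D3(BJ)/def2-SVP in the gas phase lies 27.4 kcal/mol over the calculated value.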